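`CC(C)/[CH:8]=[S+:3]/[O-:6].NC(=O)[CH:2]=[CH2:1]>>CC(C)[C@H:8]1[S:3][O:6][C@H:2](C(N)=O)[CH2:1]1`

`CC(C)/[CH:8]=[S+:3]/[O-:6].O=C[CH:2]=[CH2:1]>>CC(C)[C@H:8]1[S:3][O:6][C@H:2](C=O)[CH2:1]1`

As drawn, from left to right, either reaction is a 1,3-dipolar cycloaddition of a sulfine (a thiocarbonyl oxide) to an alkene.

Both reactions start from the same sulfine, `CC(C)/[CH:8]=[S+:3]/[O-:6]`. Its carbon C8 carries an isopropyl group and one hydrogen and is doubly bonded to sulfur S3; S3 carries oxygen O6, with a formal plus charge on S3 and a formal minus charge on O6. The alkene has the same frame in both: a methylene end, C1, doubly bonded to C2, and C2 carries one hydrogen and one further group. That further group is the one thing changed. In the carbamoyl member it is the carbamoyl group, a carbonyl carbon bearing an amino group, and the alkene is acrylamide, `[CH2:1]=[CH:2]C(N)=O`. In the formyl member it is the formyl group, a carbonyl carbon bearing a hydrogen, and the alkene is acrolein, `[CH2:1]=[CH:2]C=O`. Either group sits directly on C2, an atom that takes a new bond, and its own atoms take no part in the bonds that change. Two bonds form in each reaction: C8-C1 and O6-C2. C8-S3 drops to a single bond, and C1-C2 drops to a single bond. The products are saturated rings of five atoms, running C8, S3, O6, C2, C1, with the formal charges gone; the isopropyl group stands on C8 and the varied group on C2.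

Gaps of 1.0 kcal/mol or less are left uncalled; either member's barrier starts from the separated molecules; the geometries come from B3LYP-D3(BJ)/def2-SVP for both levels; the numbers compared are electronic energies in the gas phase.

At B3LYP/def2-SVP one finds a barrier of 11.9 kcal/mol for the carbamoyl member and of 13.1 kcal/mol for the formyl member; between the two lies a gap of 1.2 kcal/mol, the carbamoyl member being the lower.

The carbamoyl member comes to a barrier of 2.9 kcal/mol at B3LYP-D3(BJ)/def2-SVP, the formyl member to one of 4.6 kcal/mol: the carbamoyl member has the lower one, by 1.7 kcal/mol.

From B3LYP/def2-SVP to B3LYP-D3(BJ)/def2-SVP the carbamoyl member's barrier moves by -9.0 kcal/mol and the formyl member's by -8.5 kcal/mol; taken as the formyl member's barrier less the carbamoyl member's, the gap is +1.2 kcal/mol at B3LYP/def2-SVP and +1.7 kcal/mol at B3LYP-D3(BJ)/def2-SVP, a move of 0.5 kcal/mol.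

With 436 pairs of 356 reactions of this class counted, the median size of a barrier's move is 10.2 kcal/mol, that of a gap's move 0.6 kcal/mol; 1.1 kcal/mol or less holds for eight of ten gaps; of the 280 pairs whose gap is called at B3LYP/def2-SVP, the order is kept at B3LYP-D3(BJ)/def2-SVP by 250, turned round by none and too close to call for 30; the count holds this pair too.

When a further pair of the class is taken up, the estimate of the gap at B3LYP-D3(BJ)/def2-SVP is the gap at B3LYP/def2-SVP, to within 1.1 kcal/mol in eight cases of ten; a barrier by itself moves by 10.2 kcal/mol in the median, at least twice as far as a gap (0.6 kcal/mol); what is counted is how the change of level carries through a pair, not the error of either level.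

With 0.5 kcal/mol, the move of this pair's gap lies within the 1.1 kcal/mol that eight of ten keep; the carbamoyl member has the lower barrier at B3LYP/def2-SVP and at B3LYP-D3(BJ)/def2-SVP alike: the order holds.

How often such an estimate holds was counted on some computed cases of the class; for further cases it may hold less often.

A basis as small as def2-SVP describes oxidised sulfur poorly. The barriers are better taken from ωB97M-V/def2-TZVP, which on the same geometries gives 14.8 kcal/mol for the carbamoyl member and 16.9 kcal/mol for the formyl member.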